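Start with what the drawing shows: `C[N+:4](=[CH2:3])[CH2-:1].C[C:9]#[C:5]CC#N>>C[N:4]1[CH2:3][C:9](C)=[C:5](CC#N)[CH2:1]1`. The partner `[CH2:3]=[N+:4]([CH2-:1])C` has a methyl group on N4 and two unsubstituted methylene ends, C1 and C3. The alkyne `C[C:9]#[C:5]CC#N` has a methyl group on C9 and a cyanomethyl group on C5, with a methylene between the cyano group and the triple bond. The second alkyne, `C[C:9]#[C:5]c1c(F)c(F)c(F)c(F)c1F`, keeps the methyl group on C9 and has a pentafluorophenyl ring bonded straight to C5. That is the one change, and it sits on an atom that gains a bond. C3-C9 and C1-C5 form, a five-membered ring closes, C3-N4 drops to a single bond, and C9-C5 drops to a double bond.

The forecaster reasoned that the barrier should hang mainly on how well the alkyne accepts electron density from the electron-rich dipole. It expected the methylene to insulate the cyano group from the triple bond, and it judged that this alkyne would be a sluggish partner. The forecaster thought the five fluorines would make the directly bonded ring strongly electron-poor, and that this ring would pull down the empty orbital of the alkyne. It concluded that the pentafluorophenyl alkyne would have the lower barrier, and it guessed a size for the gap as well.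

Energies are given in electronic energy at ωB97M-V/def2-TZVP//B3LYP-D3(BJ)/def2-SVP in the gas phase and a barrier is counted from the complex of the two partners, unless something else is named. The blind forecast that the pentafluorophenyl member would have the lower barrier holds: the barrier in electronic energy above the complex of the two partners at ωB97M-V/def2-TZVP//B3LYP-D3(BJ)/def2-SVP in the gas phase for the pentafluorophenyl member, 3.8 kcal/mol, is lower than that for the cyanomethyl member, 5.4 kcal/mol. As for the size, the blind forecast of 3.0 kcal/mol for the gap by which the pentafluorophenyl member would lie below the other, both barriers taken in electronic energy above the complex of the two partners at ωB97M-V/def2-TZVP//B3LYP-D3(BJ)/def2-SVP in the gas phase, came out 1.4 kcal/mol too large, which counts as a hit. Side by side, the barrier in electronic energy above the complex of the two partners at ωB97M-V/def2-TZVP//B3LYP-D3(BJ)/def2-SVP in the gas phase of the cyanomethyl member lies 1.6 kcal/mol above that of the pentafluorophenyl member.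

What do the two transition states look like? The change sits on C5, and the new bond at that carbon is C1-C5. In the optimised structures, C1-C5 at the transition state of the pentafluorophenyl member, 2.67 Å, is longer than that bond at the transition state of the cyanomethyl member, 2.51 Å. At C9, the carbon with the methyl group, C3-C9 at the transition state of the cyanomethyl member, 2.53 Å, is longer than that bond at the transition state of the pentafluorophenyl member, 2.43 Å. Within each member, the two distances stand like this: C3-C9 at the transition state of the pentafluorophenyl member, 2.43 Å, is shorter than C1-C5, 2.67 Å, while C3-C9 at the transition state of the cyanomethyl member, 2.53 Å, and C1-C5, 2.51 Å, are about the same.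

Turning to how far the new bonds have come, bond orders are Wiberg bond orders in the IAO basis, at B3LYP-D3(BJ)/def2-SVP. The mean share of their change in bond order that the two forming bonds have made at the transition state of the pentafluorophenyl member, 16%, and that at the transition state of the cyanomethyl member, 18%, are about the same, and the transition state is early in both members. C1-C5 and C3-C9 are about equally far along at the transition state of the cyanomethyl member. On how evenly the two new bonds change, the synchronicity at the transition state of the cyanomethyl member, 1.00, is larger than that at the transition state of the pentafluorophenyl member, 0.76.

Where does each step end? The reaction energy in electronic energy between the minima at the two ends of the path at ωB97M-V/def2-TZVP//B3LYP-D3(BJ)/def2-SVP in the gas phase for the pentafluorophenyl member, -81.5 kcal/mol, and that for the cyanomethyl member, -82.0 kcal/mol, are about the same.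

Does the C3-C9 distance at the transition state go along with the barrier here?

In this pair the lower barrier in electronic energy above the complex of the two partners at ωB97M-V/def2-TZVP//B3LYP-D3(BJ)/def2-SVP in the gas phase goes with the shorter C3-C9 distance at the transition state.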